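`F[C:1](F)(F)[N+:7]#[C-:8]`

Between C1, N7 and C8, which bonds have to be made and which broken in `F[C:1](F)(F)[N+:7]#[C-:8]>>F[C:1](F)(F)[C:8]#[N:7]`?

The step drawn here, read from left to right, is a rearrangement of an isocyanide to a nitrile.

What is each molecule? On the left stands trifluoromethyl isocyanide, a trifluoromethyl group whose carbon, C1, is bonded to N7, with C8 as the outer atom. A triple bond joins N7 and C8; N7 carries a formal positive charge and C8 a formal negative charge. On the right stands trifluoroacetonitrile, with the trifluoromethyl group on C8 and N7 as the outer atom of the cyano group, and neither atom carries a formal charge.

Which bonds are new and which are gone? C1-C8 forms, joining the two carbon atoms. C1-N7 breaks.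

What sits at the reacting atoms? Three fluorine atoms stand on C1, while C8 and N7 carry no substituent of their own. Neither molecule holds a hydrogen atom.

Both reaction energies are taken between the reactant and the product, each at its lowest located minimum, the reactant side's energy being taken off the product side's; throughout this class one molecule becomes another; the level is B3LYP-D3(BJ)/def2-SVP in the gas phase, for geometries and harmonic frequencies too; each species counts as an ideal gas at 1 atm, 298.15 K.

The electronic reaction energy of this step, -12.3 kcal/mol, becomes -11.9 kcal/mol in free energy: the correction amounts to +0.4 kcal/mol.

By itself the entropy term is +0.2 kcal/mol: no molecule is gained or lost, so little free motion is traded for vibration or back; the rest of the correction, +0.2 kcal/mol, is zero-point energy and thermal enthalpy.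

For the 14,077 computed steps of whatever class in which one molecule becomes another, the largest with 26 non-hydrogen atoms, the middle one of the corrections is 0.0 kcal/mol; four in five stay between -1.7 kcal/mol and +2.8 kcal/mol; where no class is known, nothing is added to the electronic reaction energy; keep a margin of 2.8 kcal/mol.

Narrowed to this class (192 counted steps) the median correction is +0.4 kcal/mol and four in five fall between +0.1 kcal/mol and +0.5 kcal/mol; this step lies inside that range.

With the class known, add 0.4 kcal/mol to a further step's electronic reaction energy to get the one in free energy, with a margin of 0.3 kcal/mol (how far that range reaches from its median); such a margin covers the correction alone and says nothing of how accurate either reaction energy is.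

This step by the coarser rule: -12.3 kcal/mol unchanged, against -11.9 kcal/mol from the calculation, a gap of 0.4 kcal/mol, inside that rule's margin of 2.8 kcal/mol.

With the class's median, -12.3 kcal/mol plus 0.4 kcal/mol, the estimate for this step, -11.9 kcal/mol, meets the computed value to the tenth; of the two the class's rule lands nearer.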